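`[CoH:4]<-1(<-[CH2:1]=[CH:5]1Cn1cc(COc2ccccc2)nn1)(<-[P:3](c1ccccc1)(c1ccccc1)c1ccccc1)(<-[C-:6]#[O+])<-[C-]#[O+]`

Same on both sides of this step: the long tail on C5, a methylene leading to a triazole ring that ends in a phenoxymethyl group, and the whole set of ligands that the metal keeps. Here is the step, starting from a cobalt hydride alkene complex: `[CoH:4]<-1(<-[CH2:1]=[CH:5]1Cn1cc(COc2ccccc2)nn1)(<-[P:3](c1ccccc1)(c1ccccc1)c1ccccc1)(<-[C-:6]#[O+])<-[C-]#[O+]>>[Co:4]([C@@H:5](Cn1cc(COc2ccccc2)nn1)[CH3:1])(<-[P:3](c1ccccc1)(c1ccccc1)c1ccccc1)(<-[C-:6]#[O+])<-[C-]#[O+]`. What happens here is an insertion of an alkene into a cobalt-hydrogen bond that gives the branched alkyl. What sits on the metal? At the start Co4 bears triphenylphosphine and two carbon monoxide ligands. P3 is the phosphine phosphorus, C6 is the carbon of one carbonyl, and H4 is the hydride. The alkene is held side-on through C1 and C5, and C1 is its terminal carbon. In the end drawing, C5 is bonded to Co4 and also carries C1, the tail and its own hydrogen, while C1 has become a methyl carbon that includes the former H4. Which atoms do the work? C1-H4 forms, and Co4-H4 and Co4-C1 pass into an agostic contact. The source of both energies and geometries is the neural network potential OrbMol v2; OrbMol v2 approximates ωB97M-V/def2-TZVPD, and a small network trained at this level on similar steps corrected energies and geometries alike. Does C1 really leave the metal? At the end H4 and C1 are held by Co4 in an agostic contact, which the drawing leaves out. How does the alkene sit against the hydride? At the start the alkene lies across the line from Co4 to H4, and at the transition state it is still partly turned. Where is the phosphine relative to the moving hydrogen? On Co4, P3 starts beside H4, and at the end it still stands beside H4. Which spin state applies? All three points were computed as singlets. Were other ligand arrangements tried? Forms with the ligands rearranged were not computed. And the tail, with its triazole and phenoxy ring? No other reactive group of the molecule was tested. Now the shape at the three points, starting with the hydrogen and its new partner. At the transition state C1-H4 is 1.66 Å, in the second minimum 1.16 Å. At the saddle point Co4-H4 measures 1.48 Å; it is 1.46 Å in the first minimum and 1.75 Å in the second minimum. Co4-C1 moves from 2.03 Å through 2.08 Å at the transition state to 2.20 Å. Next, the carbon that ends up as the metal alkyl. Co4-C5 passes from 2.06 Å at the saddle point to 1.95 Å in the second minimum, and in the first minimum C5-C1 is 1.40 Å, at the transition state 1.41 Å, in the second minimum 1.50 Å. Last, the spectator ligands. Co4-C6 runs from 1.80 Å in the first minimum to 1.77 Å at the saddle point and to 1.75 Å in the second minimum, and Co4-P3 goes from 2.19 Å in the first minimum to 2.23 Å at the saddle point and to 2.24 Å in the second minimum. On to the energies. Numbers mean gas-phase electronic energy, measured from the starting minimum. The path runs through a saddle point 6.6 kcal/mol above the start. A single initial conformer lies behind the barrier. The second minimum sits 3.9 kcal/mol below the first. The electronic energies contain no zero-point energy, while a hydrogen moves in this step. This is a single step of the cycle, from a complex treated as formed. The drawing fixed which carbon ends on cobalt, and the calculation did not choose it.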